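`O=c1o[cH:4][cH:8][cH:3][cH:6]1.O=[N+]([O-])/[CH:7]=[CH:1]/C(F)(F)F>>O=C1O[C@@H:4]2[CH:8]=[CH:3][C@H:6]1[C@@H:7]([N+](=O)[O-])[C@@H:1]2C(F)(F)F`

`O=c1o[cH:4][cH:8][cH:3][cH:6]1.CC/[CH:1]=[CH:7]/[N+](=O)[O-]>>CC[C@H:1]1[C@H:4]2OC(=O)[C@H:6]([CH:3]=[CH:8]2)[C@@H:7]1[N+](=O)[O-]`

Each of the two reactions drawn here, read from left to right, is a Diels-Alder reaction of a 2-pyrone with an alkene.

The single change between the two structures is the group on C1: a trifluoromethyl group in the trifluoromethyl member, an ethyl group in the ethyl member. The pyrone is the same molecule in both reactions. Its six-membered ring holds five carbons and one oxygen: the ring oxygen is bonded to the carbonyl carbon and to C4, and the chain C4, C8, C3, C6 leads back to the carbonyl carbon. These four chain atoms form the diene, with C8-C4 and C6-C3 as its double bonds. The partner in each reaction is an alkene with the double bond C7-C1; C7 bears a nitro group, and C1 bears the group that is varied. In both reactions two bonds form, C6-C7 and C4-C1, and no bond breaks. C7-C1, C8-C4 and C6-C3 each drop to a single bond, and C3-C8 rises to a double bond. The varied group stands directly on C1, an atom that gains a bond, and its own atoms take part in no bond change. Each product is a bicyclic lactone with C4 and C6 as bridgeheads, linked by three bridges of two atoms each: C8 and C3, the ring oxygen and the carbonyl carbon, and C1 and C7. The new six-membered carbon ring runs C4, C8, C3, C6, C7, C1. The nitro group remains on C7, and the trifluoromethyl or ethyl group remains on C1.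

All barriers here are electronic energies in the gas phase; the zero of both barriers is the separated molecules; the geometries come from B3LYP-D3(BJ)/def2-SVP for both levels; two barriers that lie 1.0 kcal/mol or less apart count as too close to call. At B3LYP/def2-SVP the barrier is 21.9 kcal/mol for the trifluoromethyl member and 25.6 kcal/mol for the ethyl member; the gap is 3.7 kcal/mol, and the lower barrier is the trifluoromethyl member's. The barriers at B3LYP-D3(BJ)/def2-SVP are 10.3 kcal/mol for the trifluoromethyl member and 14.1 kcal/mol for the ethyl member; the gap is 3.8 kcal/mol, and the lower barrier is the trifluoromethyl member's. The change from B3LYP/def2-SVP to B3LYP-D3(BJ)/def2-SVP moves the trifluoromethyl member's barrier by -11.6 kcal/mol and the ethyl member's by -11.5 kcal/mol; with its sign, as the ethyl member's barrier less the trifluoromethyl member's, the gap reads +3.7 kcal/mol and then +3.8 kcal/mol: a move of 0.1 kcal/mol. For the 178 pairs counted in this class, which 125 reactions make up, the sizes of the moves have these medians: 11.0 kcal/mol for a barrier, 0.8 kcal/mol for a gap; for eight of ten gaps the move is 1.4 kcal/mol or less; among the 122 pairs with a called gap at B3LYP/def2-SVP the order is the same at B3LYP-D3(BJ)/def2-SVP for 107, the other way round for 1 and too close to call for 14; this pair is among those counted. When a further pair of the class is taken up, the gap at B3LYP/def2-SVP stands for the gap at B3LYP-D3(BJ)/def2-SVP, give or take 1.4 kcal/mol in eight cases of ten; the barriers themselves move at least twice as far: 11.0 kcal/mol in the median against 0.8 kcal/mol; what is counted is what the change of level does to a pair's gap, not the error of either level. With 0.1 kcal/mol, the move of this pair's gap lies within the allowance of 1.4 kcal/mol; the pair's order holds: the trifluoromethyl member has the lower barrier at B3LYP/def2-SVP and at B3LYP-D3(BJ)/def2-SVP.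

How often such an estimate holds was counted on some computed cases of the class; for further cases it may hold less often.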